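Look first at the groups on the reacting atoms in `C/[CH:6]=[CH:7]\[CH2:4][O:5]/[CH:8]=[CH:1]/c1cccc(F)c1>>C[C@H:6]([CH:7]=[CH2:4])[C@H:1](c1cccc(F)c1)[CH:8]=[O:5]`: the fluorophenyl ring sits on C1 and a methyl group sits on C6. The fluorine stands meta on that ring. C1 is double-bonded to C8, and C8 is joined to O5. O5 links on to C4, a methylene carbon, and C4 is joined to C7, which is double-bonded to C6. In the product, C1 holds the fluorophenyl ring and the aldehyde group, while C6 holds the methyl group and the vinyl group. Reading the two sides against each other, C1-C6 forms and O5-C4 breaks. C8-O5 rises to a double bond, and C4-C7 rises to a double bond. C1-C8 and C7-C6 each drop to a single bond. As drawn, from left to right, this step is a Claisen-type [3,3]-sigmatropic rearrangement of an allyl vinyl or allyl aryl ether, sulfide or amine. Six atoms take part: C1, C8, O5, C4, C7 and C6. At the transition state these reacting atoms form a ring in the boat shape.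

The forecaster reasoned that the boat arrangement would cost extra energy. It reasoned that the aryl group on C1 should lower the barrier somewhat. The methyl group on C6 was thought to raise the barrier slightly. The forecaster judged that a parent-like barrier would have to be weighed against these three effects. The forecaster reasoned that the developing carbonyl would weaken O5-C4. It expected O5-C4 to lengthen before C1-C6 came within bonding reach, and it expected C1-C6 to finish forming after the transition state. The forecaster judged that the transition state would lie roughly midway between reactant and product. It expected a single transition state in one continuous stage, with no intermediate.

Now to the calculation. Energies are given in electronic energy at B3LYP-D3(BJ)/def2-SVP in the gas phase and a barrier is counted from the minimum at the reactant end of the path, unless something else is named. The bond orders are of Wiberg's kind, in the IAO basis. Look at C1-C6 and O5-C4: 25% of the way along the stretch of the path in which the bonds change, the electronic energy at B3LYP-D3(BJ)/def2-SVP in the gas phase lies 27.6 kcal/mol above the minimum at the reactant end of the path; C1-C6 measures 2.64 Å (bond order 0.11), O5-C4 measures 1.87 Å (0.53).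

Where does the transition state lie? The transition state lies at 38% of the stretch of the path in which the bonds change. For the height of the climb, the calculation gives a barrier that comes to 36.0 kcal/mol above the minimum at the reactant end of the path, in electronic energy at ωB97M-V/def2-TZVP//B3LYP-D3(BJ)/def2-SVP in the gas phase. Beside it stands a barrier that comes to 29.5 kcal/mol above the minimum at the reactant end of the path, in electronic energy at B3LYP-D3(BJ)/def2-SVP in the gas phase. The blind forecast of 31.0 kcal/mol for the barrier in electronic energy above the minimum at the reactant end of the path at B3LYP-D3(BJ)/def2-SVP in the gas phase came out 1.5 kcal/mol too high, which counts as a hit.

At the transition state, C1-C6 is less advanced than O5-C4. On its position, the blind forecast that the transition state would be central holds: at the transition state the two forming and breaking bonds stand, on average, at 44% of their change in bond order; under 40% counts as early and over 60% as late, so it is central; the per cent of the stretch measures something else, the place on the way.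

Do C1-C6 and O5-C4 change together or one after the other? The blind forecast that O5-C4 would change before C1-C6 along the path holds: along the path O5-C4 changes before C1-C6. In numbers, O5-C4 has made half of its change by 29% of the stretch of the path in which the bonds change, and C1-C6 has made half of its change by 62% of that stretch. Over the whole path, the blind forecast that the path would run in one stage holds: the path has a single stage.

Then look again at C1-C6 and O5-C4: 77% of the way along the stretch of the path in which the bonds change, the electronic energy at B3LYP-D3(BJ)/def2-SVP in the gas phase lies 18.3 kcal/mol above the minimum at the reactant end of the path; C1-C6 measures 2.04 Å (bond order 0.65), O5-C4 measures 2.44 Å (0.05). At 77% of that stretch the path is not yet at its end: the energy there lies 27.6 kcal/mol above the minimum at the product end of the path. The step comes with a reaction energy of -9.3 kcal/mol between the minima at the two ends of the path, in electronic energy at B3LYP-D3(BJ)/def2-SVP in the gas phase.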